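What do the drawn structures tell before any number is asked for? The reactant `C[CH:5](/[CH:8]=[NH+:2]/[CH-:4]O)[CH3:6]` has a positively charged nitrogen N2 doubly bonded to C8, and on its other side the formally negative carbon C4, which carries a hydroxyl group. C8 is joined to C5, and C5 bears two methyl groups, one of them C6. In the product `C/[CH:5]=[CH:8]\[NH:2][CH:4](O)[CH3:6]` the formal charges are gone. The methyl carbon has moved: C4-C6 forms and C6-C5 breaks, while C8-C5 rises to a double bond and C8-N2 drops to a single bond. The reacting atoms C4, N2, C8, C5 and C6 close a ring of five at the transition state.

What would one expect from this alone? The forecaster reasoned that a saturated carbon could bond only partly to both ends at once, so that the shift should be costly. It expected the release of energy on losing the charges to keep the barrier from being larger. The forecaster thought that the same driving force would leave the methyl group closer to the carbon it leaves, and it guessed that the old bond would have lost more than the new one had gained.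

Where does the methyl group stand at the saddle point? In the optimised structure C4-C6 at the transition state, 2.56 Å, is longer than C6-C5, 2.25 Å. For the new bond, the blind forecast of 2.25 Å for C4-C6 at the transition state is 0.31 Å shorter than the calculated value. The forecast of 2.10 Å for C6-C5 is 0.15 Å shorter than the calculated value and counts as a hit.

Lengths alone do not say how far each bond has changed. A convention is needed: the charges are IAO charges and the bond orders are of Wiberg's kind, in the IAO basis, at B3LYP-D3(BJ)/def2-SVP. On that scale C4-C6 has covered 29% of the way to its product bond order at the transition state, and C6-C5 has covered 58% of the way to its product bond order. On the question of which bond has gone further, the blind forecast that C6-C5 would be further along than C4-C6 at the transition state holds: at the transition state, C6-C5 is further along than C4-C6.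

Which motion carries the molecule over the top? The saddle point has a single imaginary frequency of 541i cm-1, and of the stretching of the two forming and breaking bonds in the imaginary mode, C6-C5 makes up 76%.

What happens to the electrons on the migrating carbon? The calculation finds C6 with a charge of -0.38 e at the reactant end of the path and C6 with a charge of -0.60 e at the transition state.

How high is the climb? The bookkeeping comes before the value: barriers are counted from the minimum at the reactant end of the path; unless something else is named they are given in electronic energy, in the gas phase, at ωB97M-V/def2-TZVP//B3LYP-D3(BJ)/def2-SVP. Does the choice of functional matter? Computed three ways, on the geometries optimised at B3LYP-D3(BJ)/def2-SVP, the saddle point's and those of the minima on both sides, the barrier in electronic energy above the minimum at the reactant end of the path in the gas phase comes to 55.9 kcal/mol at B3LYP-D3(BJ)/def2-SVP, 56.6 kcal/mol at M06-2X/def2-TZVP and 55.1 kcal/mol at ωB97M-V/def2-TZVP. As to the height, the blind forecast of 29.0 kcal/mol for the barrier in electronic energy above the minimum at the reactant end of the path at ωB97M-V/def2-TZVP//B3LYP-D3(BJ)/def2-SVP in the gas phase lies 26.1 kcal/mol under the calculated value. Where does the step end? The path closes with a reaction energy in electronic energy between the minima at the two ends of the path at ωB97M-V/def2-TZVP//B3LYP-D3(BJ)/def2-SVP in the gas phase that comes to -42.4 kcal/mol.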